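`C[C:3](=O)[O:9]/[C:4](C)=[CH:1]\[C:6](c1ccoc1)=[O:7]`

The question is what happens to the barrier of the acetyl shift from O9 to O7 when the 3-furyl group on C6 is exchanged for a difluoromethyl group. The acetyl carbon C3 starts on O9, and O9 sits on C4, which bears a methyl group and is double-bonded to C1. C1 is joined to C6, the ketone carbon that carries O7. The 3-furyl member is `C[C:3](=O)[O:9]/[C:4](C)=[CH:1]\[C:6](=[O:7])c1ccoc1` and the difluoromethyl member is `C[C:3](=O)[O:9]/[C:4](C)=[CH:1]\[C:6](=[O:7])C(F)F`. In both, O7-C3 forms and O9-C3 breaks, while C6-C1 and C4-O9 each rise to a double bond, and O7-C6 and C1-C4 each drop to a single bond. The varied group stands directly on C6, whose bonds to O7 and C1 both change.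

The forecaster reasoned that charge would separate at the transition state. It reasoned that C3 would take on cationic character and that the chain from O9 to O7 would take on anionic character. The forecaster expected the difluoromethyl group on C6 to stabilise that negative charge and to make the starting ketone less stable. The forecaster expected the 3-furyl group to stabilise the ketone by conjugation at C6 and to lose part of that conjugation at the transition state. The forecaster concluded that the difluoromethyl member would have the lower barrier. It also guessed the size of the gap.

Barriers are counted from the reactant at its lowest located minimum; unless something else is named they are given in electronic energy, in the gas phase, at ωB97M-V/def2-TZVP//B3LYP-D3(BJ)/def2-SVP. On the ordering of the two members, the blind forecast that the difluoromethyl member would have the lower barrier does not hold: the barrier in electronic energy above the reactant at its lowest located minimum at ωB97M-V/def2-TZVP//B3LYP-D3(BJ)/def2-SVP in the gas phase for the difluoromethyl member, 15.5 kcal/mol, is higher than that for the 3-furyl member, 14.1 kcal/mol. Going from the 3-furyl member to the difluoromethyl member, the barrier in electronic energy above the reactant at its lowest located minimum at ωB97M-V/def2-TZVP//B3LYP-D3(BJ)/def2-SVP in the gas phase of the difluoromethyl member lies 1.4 kcal/mol above that of the 3-furyl member. As to the size of the gap, the blind forecast of 2.0 kcal/mol for the gap by which the difluoromethyl member would lie below the other, both barriers taken in electronic energy above the reactant at its lowest located minimum at ωB97M-V/def2-TZVP//B3LYP-D3(BJ)/def2-SVP in the gas phase, came out 3.4 kcal/mol too large.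

The changed group stands on C6, and C6 carries O7. The bond to ask about next is O7-C3. The calculation has O7-C3 measuring 1.74 Å at the transition state of the 3-furyl member and O7-C3 measuring 1.77 Å at the transition state of the difluoromethyl member. The other bond is O9-C3. O9-C3 at the transition state of the 3-furyl member, 1.74 Å, is shorter than that bond at the transition state of the difluoromethyl member, 1.78 Å. Within one member, O7-C3 at the transition state of the 3-furyl member, 1.74 Å, and O9-C3, 1.74 Å, are about the same. O7-C3 at the transition state of the difluoromethyl member, 1.77 Å, and O9-C3, 1.78 Å, are about the same.

Bond orders are Wiberg bond orders in the IAO basis, at B3LYP-D3(BJ)/def2-SVP. Taking the forming and breaking bonds as a pair, the mean share of their change in bond order that the two forming and breaking bonds have made at the transition state of the 3-furyl member, 50%, and that at the transition state of the difluoromethyl member, 51%, are about the same. The transition state is central in both members. On how evenly the two bonds change, the calculation assigns the 3-furyl member a synchronicity of 0.97 at the transition state of the 3-furyl member and the difluoromethyl member a synchronicity of 0.92 at the transition state of the difluoromethyl member.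

Each product carries the acetyl group on O7 and a ketone at C4. For the energy of the whole step, the reaction energy in electronic energy between the separate, relaxed molecules of the two sides at ωB97M-V/def2-TZVP//B3LYP-D3(BJ)/def2-SVP in the gas phase for the 3-furyl member, 0.4 kcal/mol, and that for the difluoromethyl member, 0.4 kcal/mol, are about the same. Finally, the 3-furyl member has a barrier of 12.1 kcal/mol in electronic energy above the reactant at its lowest located minimum at B3LYP-D3(BJ)/def2-SVP in the gas phase for the 3-furyl member. The difluoromethyl member has a barrier of 13.1 kcal/mol in electronic energy above the reactant at its lowest located minimum at B3LYP-D3(BJ)/def2-SVP in the gas phase for the difluoromethyl member.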